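`O=[N+]([O-])[C:7]1=[C:8](C(F)(F)F)[C@@:11]2(Cl)[CH:9]=[CH:4][C@@H:3]1[CH2:10][CH2:5]2`

Start with the groups on the two bridgehead carbons of the reactant and on their neighbours. A chlorine sits on C11 and a hydrogen on C3. Next to C3 stands C7, which carries the nitro group. Next to C11 stands C8, which carries the trifluoromethyl group, and a double bond joins C7 to C8. The step as drawn, with labels on the reacting atoms, is `O=[N+]([O-])[C:7]1=[C:8](C(F)(F)F)[C@@:11]2(Cl)[CH:9]=[CH:4][C@@H:3]1[CH2:10][CH2:5]2>>O=[N+]([O-])[c:7]1[cH:3][cH:4][cH:9][c:11](Cl)[c:8]1C(F)(F)F.[CH2:10]=[CH2:5]`. The step drawn here, read from left to right, is a retro-Diels-Alder loss of an alkene from a bicyclooctadiene to an arene. Three bridges of two carbons each link C3 and C11 in the reactant. One is the C7-C8 bridge already described. The second is the C9-C4 bridge, also with a double bond and with one hydrogen on each carbon; C9 is attached to C11 and C4 to C3. The third is a saturated bridge of two methylene carbons, with C10 attached to C3 and C5 attached to C11. Two molecules stand on the product side. One is the alkene `[CH2:10]=[CH2:5]`, made up of C10 and C5. The other is `O=[N+]([O-])[c:7]1[cH:3][cH:4][cH:9][c:11](Cl)[c:8]1C(F)(F)F`, a benzene ring whose atoms run C7, C3, C4, C9, C11, C8 around the ring. Its three substituents stand on neighbouring ring carbons, with C8 and its trifluoromethyl group in the middle. Two bonds are gone on the product side: C11-C5 and C3-C10. C10-C5, a single bond in the reactant, rises to a double bond. C3-C7, C4-C3, C11-C8 and C11-C9, drawn single in the reactant, gain double-bond character in the benzene ring. C7-C8 and C9-C4, drawn double in the reactant, stand in that ring on the product side. All energies are electronic energies in the gas phase; one set of geometries, optimised at B3LYP-D3(BJ)/def2-SVP, serves both levels; reaction energies are differences between the separate, relaxed molecules of the two sides. For this step the calculation gives a reaction energy of 3.6 kcal/mol at M06-2X/def2-TZVP and of 7.5 kcal/mol at ωB97M-V/def2-TZVP; the shift is +3.9 kcal/mol. For this class (174 counted steps), the shift has a median of +3.3 kcal/mol, eight of ten from +2.9 kcal/mol to +3.8 kcal/mol; this step is among those counted and lies over that span. Given a further step of the class, the estimate of the reaction energy at ωB97M-V/def2-TZVP is the value at M06-2X/def2-TZVP plus 3.3 kcal/mol, allowing 0.5 kcal/mol (how far that span reaches from its median); that margin is on the change of level alone. Applied to this step, the rule turns 3.6 kcal/mol into 6.9 kcal/mol (plus 3.3 kcal/mol), where ωB97M-V/def2-TZVP gives 7.5 kcal/mol; the difference, 0.6 kcal/mol, is outside the margin; without the median shift the two values lie 3.9 kcal/mol apart.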